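Problem. The reaction is `[H]/N=C/[N+:2](N)([O-:9])[CH3:3]>>[H]/N=C/[N:2](N)[O:9][CH3:3]`. How high is the barrier of this step, and where does its saddle point stand between the two sides? Energies are given in electronic energy at B3LYP-D3/TZVP in the gas phase, unless something else is named, and a barrier is counted from the reactant as the data set optimised it on its own. The energies are the RGD1 data set's own, at B3LYP-D3/TZVP; the set assigned the saddle point to this reaction with a trained classifier and reports no path followed from it at a DFT level; bond orders and charges are ours, at B3LYP-D3(BJ)/def2-SVP on the data set's geometries.

Solution. The structures are read before any number. In the reactant `[H]/N=C/[N+:2]([CH3:3])(N)[O-:9]` the nitrogen N2 carries a formal positive charge and four substituents: the methyl carbon C3, an amino group, the carbon of the imine group, and the oxide oxygen O9 with its formal negative charge. In the product `[H]/N=C/[N:2](N)[O:9][CH3:3]` the nitrogen is neutral and has three substituents, and the methyl group is bonded to oxygen. The amino group, the imine group and the nitrogen-oxygen link are drawn alike on both sides. Two bonds change. C3-N2 breaks. C3-O9 forms. N2 and O9 are neighbours, so the reacting atoms N2, C3 and O9 close a ring of three atoms at the transition state, and the product side is one molecule.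

The question of the barrier height comes next. The forecaster pictured a methyl carbon bridging nitrogen and oxygen, partly bonded to both. It reasoned that methyl should be a poor migrating group, so that the climb should be costly. The forecaster thought that the amino group and the imine carbon on the nitrogen could feed electron density to it as the methyl leaves, and that this should ease the step somewhat, but it was mistaken about the imine carbon, which is an electron acceptor. The calculation gives a barrier of 57.7 kcal/mol in electronic energy at B3LYP-D3/TZVP in the gas phase (above the reactant as the data set optimised it on its own). Held against that value, the blind forecast of 46.0 kcal/mol for the barrier in electronic energy at B3LYP-D3/TZVP in the gas phase (above the reactant as the data set optimised it on its own) came out 11.7 kcal/mol too low.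

The energies of the two sides complete the profile. For the step as written the calculation gives a reaction energy of -18.0 kcal/mol in electronic energy at B3LYP-D3/TZVP in the gas phase (between the molecules of the two sides, each as the data set optimised it on its own). For the back reaction it gives a reverse barrier of 75.7 kcal/mol in electronic energy at B3LYP-D3/TZVP in the gas phase (above the product as the data set optimised it on its own).

The geometry of the three-membered arrangement is the following question. The forecaster expected the two partial bonds to be stretched by like amounts, with the methyl carbon held about equally by both ends. At the saddle point the calculation gives lengths of 1.94 Å for C3-O9 and 1.86 Å for C3-N2 at the transition state. For the forming bond, the forecast of 1.96 Å for C3-O9 came out 0.02 Å too long, which counts as a hit. For the breaking bond, the forecast of 1.97 Å for C3-N2 came out 0.11 Å too long, which counts as a hit.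

The position of the saddle point is judged from bond orders, and their meaning has to be fixed: the charges are IAO charges and the bond orders are of Wiberg's kind, in the IAO basis, at B3LYP-D3(BJ)/def2-SVP on the data set's geometries. The calculation gives C3-O9 with a bond order of 0.38 at the transition state and C3-N2 with a bond order of 0.45. As shares of the whole change, C3-O9 has made 36% of its change in bond order, and C3-N2 has made 53% of its change in bond order. Averaged, on average the two forming and breaking bonds stand at 44% of their change in bond order. The two shares are condensed into a synchronicity of 0.81 at the transition state. The charges of the three ring atoms describe the same picture: the calculation gives a charge of 0.15 e on N2 at the transition state, a charge of -0.15 e on C3 and a charge of -0.56 e on O9. On the position itself, the saddle point is central.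

Answer: a barrier of 57.7 kcal/mol in electronic energy at B3LYP-D3/TZVP in the gas phase (above the reactant as the data set optimised it on its own); a central transition state.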